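The two alkynes differ in one group: `C#CC(C)(C)c1ncco1` bears an oxazol-2-yl ring where `C#CC(C)(C)c1cccc(Cl)c1` bears a 3-chlorophenyl ring. A claim about that exchange needs a clear view of what reacts, and both alkynes meet the same partner, `CSO`. For the oxazol-2-yl member the reaction as drawn is `CC(C)(c1ncco1)[C:2]#[CH:6].C[S:7][OH:4]>>CC(C)(c1ncco1)/[CH:2]=[CH:6]/[S@@:7](C)=[O:4]`, and the 3-chlorophenyl member carries the same labels on its reacting atoms. Reading the labels, C2-H4 forms, C6-S7 forms and O4-H4 breaks.

Where does the exchanged ring stand relative to these atoms? It is attached to the carbon next to C2, an atom that gains a bond, and that carbon also carries two methyl groups. The ring itself holds no atom that gains or loses a bond. Three things therefore have to be established, and none can be assumed from the drawing. Does the exchange reach the barrier at all? Does anything differ in the bonds at the transition state? Does the end of the step differ?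

A barrier means nothing until its convention is fixed. The setting, unless another is named: electronic energy, ωB97M-V/def2-TZVP//B3LYP-D3(BJ)/def2-SVP, the gas phase, with a barrier measured from the separated molecules. With that settled, the first question has an answer: going from the 3-chlorophenyl member to the oxazol-2-yl member lowers the barrier in electronic energy above the separated molecules at ωB97M-V/def2-TZVP//B3LYP-D3(BJ)/def2-SVP in the gas phase by 1.1 kcal/mol, from 14.7 kcal/mol to 13.6 kcal/mol.

That is one number for each member, and it says nothing yet about the bonds. Any talk of their progress needs its terms defined as well. By bond order is meant the Wiberg bond order in the IAO basis, by charge the IAO charge, at B3LYP-D3(BJ)/def2-SVP. Where on the path do the two saddle points stand? In the calculation, the transition state is early in both members.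

The carbon that bears the ring is bonded to C2, and H4 passes from O4 to C2, so the next question concerns the two bonds at that hydrogen. Has one of them got further than the other? For the first ring, the answer is plain: at the transition state of the 3-chlorophenyl member, O4-H4 and C2-H4 are about equally far along. The same question goes to the second ring, and at the transition state of the oxazol-2-yl member, O4-H4 and C2-H4 are about equally far along.

The remaining new bond is C6-S7, the link between the alkyne and sulfur. What of the three bonds as a group, the charges on the reacting atoms, and how evenly the bonds change? Here the comparison is direct: the two members are about the same in the mean share of their change in bond order that the three forming and breaking bonds have made, the charge on C2, the charge on C6, the charge on S7, the charge on O4, the charge on H4 and the synchronicity, all at the transition state.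

Where does the step end? The oxazol-2-yl member arrives at `C[S@@](=O)/C=C/C(C)(C)c1ncco1`, and for the two members the calculation has this: the reaction energy in electronic energy between the separate, relaxed molecules of the two sides at ωB97M-V/def2-TZVP//B3LYP-D3(BJ)/def2-SVP in the gas phase for the 3-chlorophenyl member, -31.3 kcal/mol, is higher than that for the oxazol-2-yl member, -32.8 kcal/mol.

One question is left for a careful reader: what are the two barriers at the level that produced the geometries? At that level, the barrier in electronic energy above the separated molecules at B3LYP-D3(BJ)/def2-SVP in the gas phase for the 3-chlorophenyl member, 8.5 kcal/mol, and that for the oxazol-2-yl member, 8.0 kcal/mol, are about the same.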